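For the step drawn below, how high is the barrier, and where between reactant and product does the transition state lie?

The step as drawn is `C[N+:5]([CH-:6][C:8](C(F)F)=[CH2:1])=[CH2:3]>>C[N:5]1[CH:6]=[C:8](C(F)F)[CH2:1][CH2:3]1`. As drawn, from left to right, this step is a 1,5-electrocyclisation of a C-vinyl azomethine ylide. The charges are IAO charges and the bond orders are of Wiberg's kind, in the IAO basis, at B3LYP-D3(BJ)/def2-SVP.

Reading the reactant along the chain, N5 bears a methyl group and the formal positive charge, and it is double-bonded to the methylene carbon C3. Its other chain neighbour is C6, which bears the formal negative charge. C6 is joined to C8, and C8 carries the difluoromethyl group and a double bond to the methylene carbon C1. One bond forms, C3-C1, and none breaks. The product is a five-membered ring holding one nitrogen. In the drawing, C6-C8 rises to a double bond, while N5-C3 and C8-C1 each drop to a single bond. The difluoromethyl group stands on C8, so both ends of the new bond are unsubstituted methylene carbons.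

How long is the new bond at the saddle point, and how far has it come? The saddle point has a single imaginary frequency of 378i cm-1. Its geometry shows C3-C1 measuring 2.48 Å at the transition state, to be set against C3-C1 measuring 1.54 Å at the product end of the path. The new bond has C3-C1 with a bond order of 0.44 at the transition state, and C3-C1 stands at 32% of its change in bond order. Along the chain, the optimised geometry has C6-C8 with a bond order of 1.45, N5-C3 with a bond order of 1.30 and C8-C1 with a bond order of 1.42. This is an early transition state, and the path has a single stage.

What happens to the charge on the two methylene carbons on the way there? The calculation places -0.32 e on C3 at the reactant end of the path and -0.27 e on C3 at the transition state. Its partner carbon carries -0.35 e on C1 at the reactant end of the path and -0.34 e on C1 at the transition state.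

How high is the climb, and where does the step end? Barriers are counted from the minimum at the reactant end of the path; unless something else is named they are given in electronic energy, in the gas phase, at ωB97M-V/def2-TZVP//B3LYP-D3(BJ)/def2-SVP. This step has a barrier of 9.6 kcal/mol in electronic energy above the minimum at the reactant end of the path at ωB97M-V/def2-TZVP//B3LYP-D3(BJ)/def2-SVP in the gas phase. Beyond the saddle point, the path ends with a reaction energy of -44.7 kcal/mol in electronic energy between the minima at the two ends of the path at ωB97M-V/def2-TZVP//B3LYP-D3(BJ)/def2-SVP in the gas phase.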